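`C[C:9](C)=[N+:6](C1CC1)[B-:8](F)(F)[CH2:4][CH:7]=[CH2:1]`

A: The one position that varies is the group on N6, and four groups are tried there: cyclopropyl, difluoromethyl, cyanomethyl and ethyl. The rest of the molecule is drawn alike in all four.

B: Show me one of them with its atoms numbered.

A: Take the cyclopropyl member: `C[C:9](C)=[N+:6](C1CC1)[B-:8](F)(F)[CH2:4][CH:7]=[CH2:1]>>C[C:9](C)([CH2:1][CH:7]=[CH2:4])[N:6](C1CC1)[B:8](F)F`.

B: Read the left side for me. What is bonded to what?

A: B8 carries two fluorines, N6 and a three-carbon chain, C4, C7 and C1, with the double bond between C7 and C1. N6 is double-bonded to C9, and C9 bears two methyl groups. As drawn, N6 has a formal plus charge and B8 a formal minus charge.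

B: And which bonds change on the way to the right side?

A: C1-C9 forms and C4-B8 breaks. C7-C4 rises to a double bond, C1-C7 drops to a single bond, and N6-C9 drops to a single bond. The product, `C=CCC(C)(C)N(B(F)F)C1CC1`, has no formal charges as drawn.

B: So the chain stays whole but is attached at its other terminus?

A: Yes. C4 held the boron in the reactant, and C1 holds C9 in the product, with the chain now ending in a double bond between C7 and C4. Going round C1, C7, C4, B8, N6 and C9, the reacting atoms form a ring of six atoms at the transition state, in each of the four members.

B: Does the varied group belong to that ring?

A: N6 does, but none of the atoms of the group do. As drawn, no bond of the group forms or breaks. It is attached to a ring atom, and N6 lies between B8 and C9, the two atoms that each lose or gain a bond to the chain.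

B: Then how do you sort the four groups, using only what is drawn?

A: By the carbon bonded to N6. In `C=CC[B-](F)(F)[N+](=C(C)C)C1CC1` and `C=CC[B-](F)(F)[N+](=C(C)C)C(F)F` that carbon bears one hydrogen. Its other two neighbours are ring carbons in the cyclopropyl member and fluorines in the difluoromethyl member. In `C=CC[B-](F)(F)[N+](CC#N)=C(C)C` and `C=CC[B-](F)(F)[N+](CC)=C(C)C` that carbon is a methylene. Beside it stands a cyano group in the cyanomethyl member and a methyl group in the ethyl member.

B: Two pairs, then. Two questions are open. How high is the barrier for each member, and do those pairs stay side by side when the members are put in order?

A: We need a convention for the energies: unless the sentence names something else, read every energy as electronic energy at ωB97M-V/def2-TZVP on geometries from B3LYP-D3(BJ)/def2-SVP in the gas phase and every barrier as measured from the reactant at its lowest located minimum. The calculation sets the four members out in rising order of the barrier in electronic energy above the reactant at its lowest located minimum at ωB97M-V/def2-TZVP//B3LYP-D3(BJ)/def2-SVP in the gas phase: the difluoromethyl member, 9.2 kcal/mol; the cyanomethyl member, 11.6 kcal/mol; the cyclopropyl member, 13.6 kcal/mol; the ethyl member, 17.1 kcal/mol.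

B: How wide is the spread?

A: The series covers a range of 7.9 kcal/mol between the lowest and the highest value of the barrier in electronic energy above the reactant at its lowest located minimum at ωB97M-V/def2-TZVP//B3LYP-D3(BJ)/def2-SVP in the gas phase in the series.

B: One quantity at a time, then. Begin with the whole step, from reactant to product.

A: Set against their reactants, the products line up in rising order of the reaction energy in electronic energy between the reactant and the product, each at its lowest located minimum at ωB97M-V/def2-TZVP//B3LYP-D3(BJ)/def2-SVP in the gas phase: the difluoromethyl member, -22.5 kcal/mol; the cyanomethyl member, -18.0 kcal/mol; the cyclopropyl member, -16.5 kcal/mol; the ethyl member, -13.6 kcal/mol.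

B: Does the reaction energy go along with the barrier here?

A: Among the four members, the reaction energy between the reactant and the product, each at its lowest located minimum rises with the barrier in electronic energy above the reactant at its lowest located minimum at ωB97M-V/def2-TZVP//B3LYP-D3(BJ)/def2-SVP in the gas phase.

B: Turn to the saddle point itself. What distance separates C4 and B8 there in each member?

A: The optimised structures have them in rising order of the length of C4-B8 at the transition state: the difluoromethyl member, 1.77 Å, and the cyanomethyl member, 1.80 Å, about the same; the cyclopropyl member, 1.84 Å; the ethyl member, 1.88 Å.

B: And does that distance go along with the barrier?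

A: Among the four members, in every pair that differs in both, the lower barrier in electronic energy above the reactant at its lowest located minimum at ωB97M-V/def2-TZVP//B3LYP-D3(BJ)/def2-SVP in the gas phase goes with the shorter C4-B8 distance at the transition state; in one further pair the barrier differs though that distance does not.

B: Now the bond that forms.

A: For the new contact, the saddle points stand in rising order of the length of C1-C9 at the transition state: the ethyl member, 2.06 Å, and the cyclopropyl member, 2.07 Å, and the cyanomethyl member, 2.09 Å, about the same; the difluoromethyl member, 2.13 Å.

B: What about the atoms at the two sites of change? C4 is the carbon that parts from boron, and C9 is the carbon that receives the chain. What do they carry at the saddle point?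

A: Charges need a definition: bond orders are Wiberg bond orders in the IAO basis and charges are IAO charges, at B3LYP-D3(BJ)/def2-SVP. On C4 the calculation finds -0.39 e on C4 at the transition state of the difluoromethyl member, beside -0.38 e on C4 at the transition state of the cyanomethyl member. The remaining two members carry -0.37 e on C4 at the transition state of the cyclopropyl member and -0.36 e on C4 at the transition state of the ethyl member.

B: And the receiving carbon?

A: At C9 there is 0.22 e on C9 at the transition state of the difluoromethyl member, beside 0.20 e on C9 at the transition state of the cyanomethyl member. The other two have 0.20 e on C9 at the transition state of the cyclopropyl member and 0.19 e on C9 at the transition state of the ethyl member.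

B: One last question. Where along the path does each saddle point stand, taking the pair with the methylene carbon and the pair with the one-hydrogen carbon as they come?

A: In the calculation, the transition state of the difluoromethyl member is early, and the transition state of the cyanomethyl member is early. For the remaining two, the transition state of the cyclopropyl member is central, and the transition state of the ethyl member is central.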